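What barrier and what transition state belong to the step `CC(C)c1cc[c:4](-[c:6]2[n:2][o:7][c:9](=O)[o:3]2)o1>>CC(C)c1cc[c:4]([N:2]=[C:6]=[O:3])o1.O=[C:9]=[O:7]`?

The forecaster reasoned that the five-membered ring would fall apart in one motion: carbon dioxide would leave and C4 would slide from C6 onto N2. The step drawn here, read from left to right, is a loss of carbon dioxide from a dioxazolone to an isocyanate (the Lossen type).

The drawing gives the ring atoms in sequence as C6, N2, O7, C9 and O3, with a further oxygen on C9 outside the ring. C6 carries the furan through C4, and the isopropyl group stands on the other carbon next to the furan oxygen. C4-N2 forms, while C4-C6, N2-O7 and C9-O3 break. C9 leaves with O7 and its outer oxygen, so C6 stays with N2 and O3 as the central carbon of the isocyanate.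

The forecaster argued that the electron-rich furan should help as the migrating group and lower the barrier. It thought the isopropyl group would add a little more donation. It also reasoned that carbon dioxide would be an excellent sink that makes the ring opening cheap. The forecaster judged that breaking the nitrogen-oxygen and carbon-oxygen bonds would still cost real energy. A value for the barrier was guessed from that balance. At the saddle point the breaking bonds should be stretched and still unsevered. The forecaster pictured C4-C6 partly broken with C4 bridging toward N2. C9-O3 was expected to be clearly elongated as carbon dioxide starts to leave. The forecaster assumed that bond breaking and bond forming would be roughly balanced, and that the transition state would be central.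

Now to the calculation. Unless something else is named, an energy here is an electronic energy at ωB97M-V/def2-TZVP on geometries from B3LYP-D3(BJ)/def2-SVP in the gas phase and a barrier is counted from the reactant at its lowest located minimum. The two ends of the step are separated by a reaction energy that comes to -39.2 kcal/mol between the separate, relaxed molecules of the two sides, in electronic energy at ωB97M-V/def2-TZVP//B3LYP-D3(BJ)/def2-SVP in the gas phase. For the climb itself the calculation gives a 43.3 kcal/mol barrier above the reactant at its lowest located minimum, in electronic energy at ωB97M-V/def2-TZVP//B3LYP-D3(BJ)/def2-SVP in the gas phase. The blind forecast of 33.0 kcal/mol for the barrier in electronic energy above the reactant at its lowest located minimum at ωB97M-V/def2-TZVP//B3LYP-D3(BJ)/def2-SVP in the gas phase was 10.3 kcal/mol too low.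

The optimised saddle point has a single imaginary frequency of 456i cm-1. Next comes the link between the furan and the ring: the path opens with C4-C6 measuring 1.44 Å at the reactant end of the path, and the saddle point has C4-C6 measuring 1.49 Å at the transition state. The forecast of 1.80 Å for C4-C6 was 0.31 Å too long. Inside the ring, the path opens with C9-O3 measuring 1.38 Å at the reactant end of the path, and the saddle point has C9-O3 measuring 1.97 Å at the transition state. The forecast of 1.85 Å for C9-O3 was 0.12 Å too short, which counts as a hit. The nitrogen-oxygen bond of the ring starts with N2-O7 measuring 1.41 Å at the reactant end of the path and stands at N2-O7 measuring 1.95 Å at the transition state. The new contact to nitrogen shows C4-N2 measuring 2.08 Å, and the path ends with C4-N2 measuring 1.36 Å at the product end of the path.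

The motion across the saddle point comes next. N2-O7 makes up 42% of the stretching of the four forming and breaking bonds in the imaginary mode, C9-O3 makes up 35% of the stretching of the four forming and breaking bonds in the imaginary mode, and C4-N2 makes up 23% of the stretching of the four forming and breaking bonds in the imaginary mode.

How far have the bonds come? By bond order is meant the Wiberg bond order in the IAO basis, by charge the IAO charge, at B3LYP-D3(BJ)/def2-SVP. The charges on the two ring oxygens open the answer: the path starts with O3 with a charge of -0.29 e at the reactant end of the path, and the saddle point has O3 with a charge of -0.44 e at the transition state. The other ring oxygen shows O7 with a charge of -0.21 e at the reactant end of the path and O7 with a charge of -0.33 e at the transition state. Among the bonds, N2-O7 stands at 65% of its change in bond order, and C9-O3 stands at 70% of its change in bond order. On the migrating side, C4-C6 stands at 18% of its change in bond order, and C4-N2 stands at 19% of its change in bond order. Taken as a whole, bond breaking runs ahead of bond forming, so the two are less balanced than the forecaster assumed. The four forming and breaking bonds have made 43% of their change in bond order on average. The blind forecast that the transition state would be central holds: this is a central transition state.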